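`Cl[C:2]#[N+:4][O-:3].c1coc([C:8]2=[CH:1]CCCC2)n1`

In both reactions the alkene partner is the same molecule, `[CH:1]1=[C:8](c2ncco2)CCCC1`: a six-membered carbon ring whose double bond C1-C8 carries the oxazole ring on C8. The other partner keeps its chain of three reacting atoms, C2, N4 and O3, with a formal positive charge on N4 and a formal negative charge on O3. The same step is drawn in both cases, here for the chloro member: `Cl[C:2]#[N+:4][O-:3].c1coc([C:8]2=[CH:1]CCCC2)n1>>Cl[C:2]1=[N:4][O:3][C@:8]2(c3ncco3)CCCC[C@H:1]12`. Two bonds form, C2-C1 and O3-C8, and the drawn product holds a new five-membered ring of C2, N4, O3, C8 and C1. C1-C8 drops to a single bond, and C2-N4 drops from a triple to a double bond.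

One group differs, the one on C2: chlorine in `[O-:3][N+:4]#[C:2]Cl`, bromine in `[O-:3][N+:4]#[C:2]Br`. That group stands directly on a reacting atom, at one end of the new bond C2-C1. O3 lies at the opposite end of the chain.

What does exchanging chlorine and bromine do to the barrier? What happens at the saddle point, at the bond beside the change and at the one across the ring? And where does each reaction end?

Energies need a common footing here: energies are given in electronic energy at ωB97M-V/def2-TZVP//B3LYP-D3(BJ)/def2-SVP in the gas phase and a barrier is counted from the separated molecules, unless something else is named. For the barrier of this step, from the bromo member to the chloro member the barrier in electronic energy above the separated molecules at ωB97M-V/def2-TZVP//B3LYP-D3(BJ)/def2-SVP in the gas phase goes down by 1.3 kcal/mol, from 10.8 kcal/mol to 9.5 kcal/mol.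

The saddle points come next, beginning with C2-C1, the new bond at the carbon that carries the varied group, and then O3-C8. How far has each of these bonds come in each member? The bond orders are of Wiberg's kind, in the IAO basis, at B3LYP-D3(BJ)/def2-SVP. As for the position along the path, the transition state is early in both members. Bond by bond, the two members are about the same in the mean share of their change in bond order that the two forming bonds have made, the share of its change in bond order that C2-C1 has made, the share of its change in bond order that O3-C8 has made and the synchronicity, all at the transition state.

The step ends at the fused bicyclic product, `ClC1=NO[C@]2(c3ncco3)CCCC[C@H]12` for the chloro member and `BrC1=NO[C@]2(c3ncco3)CCCC[C@H]12` for the bromo member. For these two products, the reaction energy in electronic energy between the separate, relaxed molecules of the two sides at ωB97M-V/def2-TZVP//B3LYP-D3(BJ)/def2-SVP in the gas phase for the bromo member, -55.0 kcal/mol, is higher than that for the chloro member, -56.7 kcal/mol. A second reading of the barriers closes the comparison: the barrier in electronic energy above the separated molecules at B3LYP-D3(BJ)/def2-SVP in the gas phase for the chloro member, 3.7 kcal/mol, is lower than that for the bromo member, 5.2 kcal/mol.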